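`N#CC[N:7]=[N+:6]=[N-:4].c1cc([C:3]#[CH:1])ccn1>>N#CC[n:7]1[n:6][n:4][cH:1][c:3]1-c1ccncc1`

`N#CC[N:7]=[N+:6]=[N-:4].COC(=O)C[C:3]#[CH:1]>>COC(=O)C[c:3]1[n:7](CC#N)[n:6][n:4][cH:1]1`

The two reactions shown share their class: either one, taken from left to right as drawn, is a 1,3-dipolar cycloaddition of an azide to an alkyne.

Both reactions have the same azide on the left-hand side, `N#CC[N:7]=[N+:6]=[N-:4]`, a chain of N7, N6 and N4 with a cyanomethyl group on N7. Beside it stands a terminal alkyne: `[CH:1]#[C:3]c1ccncc1` in the 4-pyridyl member and `[CH:1]#[C:3]CC(=O)OC` in the (methoxycarbonyl)methyl member. C1 is the alkyne carbon that carries hydrogen, and C3 is the one that carries the group. The right-hand side of each reaction holds one molecule: `N#CC[n:7]1[n:6][n:4][cH:1][c:3]1-c1ccncc1` for the 4-pyridyl member and `COC(=O)C[c:3]1[cH:1][n:4][n:6][n:7]1CC#N` for the (methoxycarbonyl)methyl member. Its five-membered ring is made up of N7, N6, N4, C1 and C3. Two bonds are new there: N7-C3 forms and N4-C1 forms. The triple bond between C3 and C1 is gone, and so is the open azide chain. The one change from member to member is the group on C3, so it sits directly on an atom whose bonds change, on both sides of the arrow. In the 4-pyridyl member it is joined to C3 through a carbon of the pyridine ring. In the (methoxycarbonyl)methyl member it is joined through a methylene carbon, with the ester carbonyl one atom further off. On the right-hand side, C3 and its group are bonded to N7, the ring atom that carries the cyanomethyl group.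

A difference of 1.0 kcal/mol or less is too close to call; above that, the lower reaction energy is the more negative or less positive one; both reaction energies are defined alike: the difference between the separate, relaxed molecules of the two sides, with the left-hand side subtracted; the reaction energies compared are electronic ones, for the gas phase; the same structures, those optimised at B3LYP-D3(BJ)/def2-SVP, are used at both levels.

Taken at B3LYP-D3(BJ)/def2-SVP, the reaction energy is -73.4 kcal/mol in the 4-pyridyl member's case and -79.7 kcal/mol in the (methoxycarbonyl)methyl member's, so that the (methoxycarbonyl)methyl member lies 6.3 kcal/mol lower.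

At B3LYP-D3(BJ)/def2-TZVP the 4-pyridyl member shows a reaction energy of -65.2 kcal/mol, the (methoxycarbonyl)methyl member one of -70.7 kcal/mol, so that the (methoxycarbonyl)methyl member lies 5.5 kcal/mol lower.

Run the (methoxycarbonyl)methyl member's reaction forwards and the 4-pyridyl member's backwards, on paper: the energy of that exchange is the (methoxycarbonyl)methyl member's reaction energy less the 4-pyridyl member's.

The shifts from B3LYP-D3(BJ)/def2-SVP to B3LYP-D3(BJ)/def2-TZVP are +8.2 kcal/mol (the 4-pyridyl member) and +9.0 kcal/mol (the (methoxycarbonyl)methyl member); the difference was -6.3 kcal/mol and becomes -5.5 kcal/mol: a change of 0.8 kcal/mol.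

For 697 counted pairs from 504 reactions of the class, this change of level shifts a reaction energy by 8.3 kcal/mol and the difference within a pair by 0.5 kcal/mol, median sizes; in eight pairs out of ten the difference changes by at most 0.9 kcal/mol; of 438 pairs with a lower member at B3LYP-D3(BJ)/def2-SVP, that member is still the lower at B3LYP-D3(BJ)/def2-TZVP in 390, the other one in none, and the call is too close in 48; this pair is one of the pairs counted for the class.

For a pair of the class that was not counted, estimate the difference at B3LYP-D3(BJ)/def2-TZVP by the one at B3LYP-D3(BJ)/def2-SVP; eight times out of ten the two lie within 0.9 kcal/mol; in 390 of the 438 ranked pairs the lower member stays the same; one reaction energy alone shifts by 8.3 kcal/mol in the median, at least double the 0.5 kcal/mol of a difference; the counts compare one setting with the other and give no verdict on either level.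

In this pair the difference changes by 0.8 kcal/mol, within the rule's 0.9 kcal/mol; and the (methoxycarbonyl)methyl member keeps the lower reaction energy from B3LYP-D3(BJ)/def2-SVP to B3LYP-D3(BJ)/def2-TZVP.

How often such an estimate holds was counted on some computed cases of the class; for further cases it may hold less often.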